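I start with the drawing: `C=C/[CH:7]=[N+:8](/C)[O-:5].CO[C:4]#[CH:1]>>C=C[C@@H:7]1[N:8](C)[O:5][CH:1]=[C:4]1OC`. C7 carries a vinyl group and is double-bonded to N8. N8 carries a methyl group and O5, with a positive formal charge on N8 and a negative one on O5. On the other partner, C4 carries a methoxy group and is triple-bonded to C1. C1 is the terminal carbon and carries one hydrogen.

The step drawn here, read from left to right, is a 1,3-dipolar cycloaddition of a nitrone to an alkyne.

C7-C4 forms. O5-C1 forms. A ring of five atoms closes. C4-C1 drops to a double bond, and C7-N8 drops to a single bond.

Before any number, I ask what one would expect. The forecaster reasoned that the methoxy group would push electron density onto C1. It reasoned that C1 would be the nucleophilic end and C4 the electrophilic end. The forecaster thought the nitrone nucleophilic at O5 and electrophilic at C7. It expected the vinyl group to make the nitrone softer and more reactive. The forecaster expected a barrier somewhat above the lowest ones for such partners, because it judged the pairing drawn here less natural at carbon.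

The forecaster reasoned that the triple bond and the nitrone would give way to two new single bonds and a ring double bond, and it expected that change to run downhill. It expected the enol-ether character of the ring double bond to help. It expected the lost vinyl conjugation to pull the other way.

Now I need numbers. Energies are given in electronic energy at ωB97M-V/def2-TZVP//B3LYP-D3(BJ)/def2-SVP in the gas phase and a barrier is counted from the separated molecules, unless something else is named.

The calculation gives a 15.3 kcal/mol barrier at ωB97M-V/def2-TZVP//B3LYP-D3(BJ)/def2-SVP in the gas phase, in electronic energy, above the separated molecules. As to the height, the blind forecast of 18.0 kcal/mol for the barrier in electronic energy above the separated molecules at ωB97M-V/def2-TZVP//B3LYP-D3(BJ)/def2-SVP in the gas phase lies 2.7 kcal/mol over the calculated value.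

I keep this saddle point and change the kind of energy. With zero-point energy I reach a 16.2 kcal/mol barrier at ωB97M-V/def2-TZVP//B3LYP-D3(BJ)/def2-SVP in the gas phase, in electronic energy with zero-point energy, above the separated molecules. The barrier, counted from the separated molecules, moves by 0.9 kcal/mol when electronic energy with zero-point energy takes the place of electronic energy at B3LYP-D3(BJ)/def2-SVP in the gas phase: the two values count as about the same.

The enthalpy of activation is the heat content of the saddle point minus that of the separated molecules, with vibrations and thermal motion counted in. Enthalpy comes next, as a 15.6 kcal/mol barrier at ωB97M-V/def2-TZVP//B3LYP-D3(BJ)/def2-SVP in the gas phase, in enthalpy, above the separated molecules. The barrier, counted from the separated molecules, moves by 0.3 kcal/mol when enthalpy takes the place of electronic energy at B3LYP-D3(BJ)/def2-SVP in the gas phase: the two values count as about the same.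

Harmonic free energy brings a 28.7 kcal/mol barrier at ωB97M-V/def2-TZVP//B3LYP-D3(BJ)/def2-SVP in the gas phase, in free energy (harmonic, 1 atm), above the separated molecules. The barrier, counted from the separated molecules, rises by 13.4 kcal/mol when free energy (harmonic, 1 atm) takes the place of electronic energy at B3LYP-D3(BJ)/def2-SVP in the gas phase. Treating the low modes after Grimme, I land on a 29.1 kcal/mol barrier at ωB97M-V/def2-TZVP//B3LYP-D3(BJ)/def2-SVP in the gas phase, in free energy (low modes after Grimme, 1 atm), above the separated molecules. Now the standard state. The harmonic treatment there gives a 26.8 kcal/mol barrier at ωB97M-V/def2-TZVP//B3LYP-D3(BJ)/def2-SVP in the gas phase, in free energy (harmonic, 1 M), above the separated molecules. The Grimme treatment there gives a 27.2 kcal/mol barrier at ωB97M-V/def2-TZVP//B3LYP-D3(BJ)/def2-SVP in the gas phase, in free energy (low modes after Grimme, 1 M), above the separated molecules.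

Next I hold the geometries and change the level. One set of structures, the saddle point and the minima on both sides as optimised at B3LYP-D3(BJ)/def2-SVP, gives a barrier in electronic energy above the separated molecules in the gas phase of 11.6 kcal/mol at B3LYP-D3(BJ)/def2-SVP, 12.3 kcal/mol at M06-2X/6-31G(d), 17.0 kcal/mol at ωB97X-D/6-311+G(d,p), 18.6 kcal/mol at ωB97X-D/def2-TZVP and 15.3 kcal/mol at ωB97M-V/def2-TZVP. I check each against the geometry's own level. In electronic energy in the gas phase, the change from B3LYP-D3(BJ)/def2-SVP to M06-2X/6-31G(d)//B3LYP-D3(BJ)/def2-SVP moves the barrier, counted from the separated molecules, by 0.7 kcal/mol: the two values count as about the same. In electronic energy in the gas phase, the change from B3LYP-D3(BJ)/def2-SVP to ωB97X-D/6-311+G(d,p)//B3LYP-D3(BJ)/def2-SVP raises the barrier, counted from the separated molecules, by 5.4 kcal/mol. In electronic energy in the gas phase, the change from B3LYP-D3(BJ)/def2-SVP to ωB97X-D/def2-TZVP//B3LYP-D3(BJ)/def2-SVP raises the barrier, counted from the separated molecules, by 7.0 kcal/mol.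

Last, where the step leads. The geometry's own level returns a -39.4 kcal/mol reaction energy at B3LYP-D3(BJ)/def2-SVP in the gas phase, in electronic energy, between the minima at the two ends of the path. The path ends with a -44.6 kcal/mol reaction energy at ωB97M-V/def2-TZVP//B3LYP-D3(BJ)/def2-SVP in the gas phase, in electronic energy, between the minima at the two ends of the path. The separate molecules give a -49.5 kcal/mol reaction energy at ωB97M-V/def2-TZVP//B3LYP-D3(BJ)/def2-SVP in the gas phase, in electronic energy, between the separate, relaxed molecules of the two sides. The blind forecast of -42.0 kcal/mol for the reaction energy in electronic energy between the separate, relaxed molecules of the two sides at ωB97M-V/def2-TZVP//B3LYP-D3(BJ)/def2-SVP in the gas phase lies 7.5 kcal/mol over the calculated value.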